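Note to self, working only from the drawing. The groups on and next to the reacting atoms can all be read from this reaction: `C[N+:1](=[CH2:9])[N-:5]C(=O)C(F)(F)F.CC(=O)O[CH:7]=[CH2:6]>>CC(=O)O[C@@H:7]1[CH2:9][N:1](C)[N:5](C(=O)C(F)(F)F)[CH2:6]1`. The step drawn here, read from left to right, is a 1,3-dipolar cycloaddition of an azomethine imine to an alkene. N1 is the middle atom of the dipole: it carries the positive formal charge, a methyl group and a double bond to the methylene carbon C9. N5, bonded to N1, carries the negative formal charge and a trifluoroacetyl group, joined through its carbonyl carbon. C9 and N5 are the two ends of the dipole. The alkene has a bare methylene end, C6, and a second carbon, C7, which holds one hydrogen and the acetoxy group, joined through the ester oxygen. Now the bond changes. C9-C7 forms, and N5-C6 forms. C9-N1 drops to a single bond, and C7-C6 drops to a single bond. N1 and N5 carry no formal charge in the product, `CC(=O)O[C@@H:7]1[CH2:9][N:1](C)[N:5](C(=O)C(F)(F)F)[CH2:6]1`, a five-membered ring of C7, C9, N1, N5 and C6 with its two nitrogens adjacent. C7 is the one stereocentre drawn there, and C9 and C6 are the two methylene groups of the ring, one on each nitrogen. The transition state of this step is endo, with acetoxy as the reference group. Barriers are heights above the separated molecules; all barriers rest on electronic energies from B3LYP-D3(BJ)/def2-SVP; the structures are the gas-phase ones throughout, and a solvent model is laid on them in single-point calculations. The barrier of this step is 4.9 kcal/mol in the gas phase, 6.8 kcal/mol in a conductor-like polarizable continuum model of toluene, a shift of +1.9 kcal/mol with the change of medium. With 339 steps of this class counted, the median shift of the barrier is +1.9 kcal/mol; eight of ten lie between +0.9 kcal/mol and +2.8 kcal/mol; this step is one of the counted; it lies within that span. If a further step of this class is in question, the barrier in the conductor-like model of toluene is estimated as the one in the gas phase plus 1.9 kcal/mol; the margin on that is 1.0 kcal/mol, the farthest that the span runs from its median; the margin takes up the spread of the shift: how near a continuum model comes to a real solvent is another matter; with 1.0 kcal/mol of margin on 1.9 kcal/mol, eight cases of ten share the sign of the shift, while its size runs from +0.9 kcal/mol to +2.8 kcal/mol: which way is settled, how far is not. Put to this step, the rule gives 4.9 kcal/mol plus 1.9 kcal/mol, or 6.8 kcal/mol: to the tenth the barrier computed in the conductor-like model of toluene; with nothing added the gap would be 1.9 kcal/mol.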